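The question is which bonds change in this step and what the calculation carries over to a further step of its class. Read off the drawing of `C[C:3]#[N+:2][C-:9](c1ccco1)[CH:8]=[CH2:7]>>C[C:3]1=[N:2][C:9](c2ccco2)=[CH:8][CH2:7]1`, C3 carries a methyl group, and C9 carries a furyl group and the vinyl group made of C8 and C7, with one hydrogen on C8 and two on C7. As drawn, from left to right, this step is a 1,5-electrocyclisation of a C-vinyl nitrile ylide.

The reactant is an open chain running C3, N2, C9, C8, C7. It is neutral overall, with a formal positive charge on N2 and a formal negative charge on C9; C3 is triply bonded to N2, and C8 is doubly bonded to C7. The product carries no formal charges and contains a new five-membered ring of one nitrogen and four carbons. The one new bond is C3-C7, a single bond between the two ends of the chain. No pair of atoms bonded in the reactant comes apart; what is gone is one bond of the three between C3 and N2, which stand as a double bond in the product, and one of the two between C8 and C7. C8-C7 drops to a single bond, and C9-C8 rises to a double bond.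

Electronic energies in the gas phase are used throughout; the geometries come from B3LYP-D3(BJ)/def2-SVP and stay the same at both levels; reaction energies are differences between the reactant and the product, each at its lowest located minimum. This step's reaction energy is -48.9 kcal/mol at M06-2X/def2-TZVP and -52.6 kcal/mol at ωB97M-V/def2-TZVP; that is a shift of -3.7 kcal/mol. Over 99 counted steps of this class, the shift has its median at -3.9 kcal/mol; -4.2 kcal/mol to -3.2 kcal/mol holds eight of ten; among those counted, this step lies inside that span. On a further step of the class, the reaction energy at ωB97M-V/def2-TZVP is estimated as the one at M06-2X/def2-TZVP less 3.9 kcal/mol, give or take 0.7 kcal/mol (how far that span reaches from its median); that margin is on the change of level alone. Applied to this step, the rule turns -48.9 kcal/mol into -52.8 kcal/mol (less 3.9 kcal/mol); at ωB97M-V/def2-TZVP the calculation gives -52.6 kcal/mol, 0.2 kcal/mol away, inside the margin.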